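Start with what the drawings can vouch for. The nitrone `C/[CH:9]=[N+:4](/C)[O-:7]` has a methyl group on C9 and another on N4, and O7 stands on N4. The alkene `C/[CH:1]=[CH:6]/[N+](=O)[O-]` has a methyl group on C1 and a nitro group on C6.

What must happen to these two molecules? Each alkene carbon can go to either end of the nitrone. In one regiochemistry C9-C1 and O7-C6 form, drawn here for its endo case: `C/[CH:9]=[N+:4](/C)[O-:7].C/[CH:1]=[CH:6]/[N+](=O)[O-]>>C[C@@H:9]1[N:4](C)[O:7][C@@H:6]([N+](=O)[O-])[C@@H:1]1C`. In the other C9-C6 and O7-C1 form, again drawn for its endo case: `C/[CH:9]=[N+:4](/C)[O-:7].C/[CH:1]=[CH:6]/[N+](=O)[O-]>>C[C@@H:9]1[N:4](C)[O:7][C@H:1](C)[C@H:6]1[N+](=O)[O-]`. C9-N4 drops to a single bond and C1-C6 drops to a single bond on each path. The product ring, counted in the drawing, has five atoms: C9, N4, O7 and the two alkene carbons. Each regiochemistry comes as an endo and an exo path, which gives four names: the endo and exo nitro-bearing carbon at oxygen paths, and the endo and exo nitro-bearing carbon at carbon paths.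

What would one guess from the structures alone? The forecaster reasoned that the nitro group would be a very strong acceptor. It reasoned that the alkene's empty orbital would be largest on C1 and that the nitrone's filled orbital would be largest on O7. The forecaster expected that O7 on C1 and C9 on C6 would be the favourable pairing. The forecaster argued that joining C9 to C1 would be electronically mismatched. Two methyl-bearing carbons would meet there as well. The forecaster expected that those two paths would lie clearly higher. Within each regiochemistry the endo approach should press the nitro group against the methyl group on N4. The forecaster expected that exo would lie below endo on both sides of the fork.

Here the level is M06-2X/def2-TZVP//B3LYP-D3(BJ)/def2-SVP in the gas phase, energies are told in electronic energy and a barrier is measured from the separated molecules, save where something else is named. As for the four barriers, the blind forecast that the barriers would rise in the order the exo nitro-bearing carbon at carbon path, the endo nitro-bearing carbon at carbon path, the exo nitro-bearing carbon at oxygen path and the endo nitro-bearing carbon at oxygen path does not hold: in rising order of the barrier in electronic energy above the separated molecules at M06-2X/def2-TZVP//B3LYP-D3(BJ)/def2-SVP in the gas phase: the endo nitro-bearing carbon at carbon path, 6.7 kcal/mol; the exo nitro-bearing carbon at carbon path, 9.6 kcal/mol; the exo nitro-bearing carbon at oxygen path, 14.8 kcal/mol, and the endo nitro-bearing carbon at oxygen path, 14.9 kcal/mol, about the same.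

How wide is the gap inside the pair that joins C9 to C6? The barrier in electronic energy above the separated molecules at M06-2X/def2-TZVP//B3LYP-D3(BJ)/def2-SVP in the gas phase of the exo nitro-bearing carbon at carbon path lies 2.9 kcal/mol above that of the endo nitro-bearing carbon at carbon path. The endo nitro-bearing carbon at carbon path is favoured over the exo nitro-bearing carbon at carbon path, of the paths computed. And across the fork, between the two endo paths? The barrier in electronic energy above the separated molecules at M06-2X/def2-TZVP//B3LYP-D3(BJ)/def2-SVP in the gas phase of the endo nitro-bearing carbon at oxygen path lies 8.2 kcal/mol above that of the endo nitro-bearing carbon at carbon path.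

What sets these transition states apart? Start with the bonds, and a bond's progress needs a yardstick: the bond orders are of Wiberg's kind, in the IAO basis and the charges are IAO charges, at B3LYP-D3(BJ)/def2-SVP. On the endo path that joins C9 to C1, how far has each new bond come? C9-C1 stands at 50% of its change in bond order at the transition state of the endo nitro-bearing carbon at oxygen path, and O7-C6 stands at 29% of its change in bond order. At the transition state of the endo nitro-bearing carbon at oxygen path, C9-C1 is further along than O7-C6, and the transition state of the endo nitro-bearing carbon at oxygen path is early. Does the exo path look any different? C9-C1 stands at 48% of its change in bond order at the transition state of the exo nitro-bearing carbon at oxygen path, and O7-C6 stands at 30% of its change in bond order. At the transition state of the exo nitro-bearing carbon at oxygen path, O7-C6 is less advanced than C9-C1, and the transition state of the exo nitro-bearing carbon at oxygen path is early.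

Is the other pair built the same way? C9-C6 stands at 34% of its change in bond order at the transition state of the endo nitro-bearing carbon at carbon path, and O7-C1 stands at 48% of its change in bond order. On the exo side, C9-C6 stands at 33% of its change in bond order at the transition state of the exo nitro-bearing carbon at carbon path, and O7-C1 stands at 50% of its change in bond order. The transition state of the endo nitro-bearing carbon at carbon path is central, and the transition state of the exo nitro-bearing carbon at carbon path is central.

Bonds are one test, and charge is another: what stands on C9? The calculation places -0.03 e on C9 at the transition state of the endo nitro-bearing carbon at oxygen path and -0.02 e on C9 at the transition state of the exo nitro-bearing carbon at oxygen path. With C9 bound for C6, it places 0.00 e on C9 at the transition state of the endo nitro-bearing carbon at carbon path and 0.01 e on C9 at the transition state of the exo nitro-bearing carbon at carbon path.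

Does the charge on C9 at the transition state go along with the barrier?

Among the four paths, in every pair that differs in both, the lower barrier in electronic energy above the separated molecules at M06-2X/def2-TZVP//B3LYP-D3(BJ)/def2-SVP in the gas phase goes with the more positive charge on C9 at the transition state; in two further pairs the barrier differs though that charge does not.

Now the reaction energies. In rising order of the reaction energy in electronic energy between the separate, relaxed molecules of the two sides at M06-2X/def2-TZVP//B3LYP-D3(BJ)/def2-SVP in the gas phase: the exo nitro-bearing carbon at oxygen path, -33.0 kcal/mol, and the endo nitro-bearing carbon at oxygen path, -32.9 kcal/mol, about the same; the endo nitro-bearing carbon at carbon path, -31.5 kcal/mol, and the exo nitro-bearing carbon at carbon path, -31.4 kcal/mol, about the same.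

Does the reaction energy go along with the barrier?

Among the four paths, in every pair that differs in both, the lower barrier in electronic energy above the separated molecules at M06-2X/def2-TZVP//B3LYP-D3(BJ)/def2-SVP in the gas phase goes with the higher reaction energy between the separate, relaxed molecules of the two sides; in one further pair the barrier differs though the reaction energy does not.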